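Start with what the drawing shows. The reactant is `[H]/[O+]=[C-:8]\[CH:4]=[CH:7]/[NH2:2]`, a chain of three carbons. At one end stands C8, which carries a formal negative charge and is doubly bonded to a protonated oxygen with a formal positive charge. In the middle is C4, which holds the hydrogen H4 and is drawn with a double bond to C7. At the other end, C7 bears one hydrogen of its own and the amino group through N2. The product is `O[C:8]#[C:4][CH2:7][NH2:2]`. Here the oxygen is a plain hydroxyl group, C8 and C4 are drawn with a triple bond between them, and C7 has become a methylene carbon that still holds the amino group.

Comparing the two drawings, a single hydrogen changes its place. C4-H4 breaks. C7-H4 forms. H4 moves from one carbon to its direct neighbour, so at the transition state H4, C4 and C7 make up a ring of three atoms. The rest of the skeleton adjusts around this shift. C7-C4 drops to a single bond. The link between the middle carbon and the carbon next to oxygen is drawn single in the reactant and triple in the product. The amino nitrogen stays attached throughout, outside the small ring.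

That leaves several things open. How high is the climb for a hydrogen hopping between neighbouring carbons? Where on the way does the top lie? Where does H4 stand between its two carbons at that place, and where does it stand close to the product end? Does the path go through in one sweep or does it pause?

Some conventions are needed to read the numbers. For the energies, barriers are counted from the minimum at the reactant end of the path; unless something else is named they are given in electronic energy, in the gas phase, at B3LYP-D3(BJ)/def2-SVP. For the bonding, the charges are IAO charges and the bond orders are of Wiberg's kind, in the IAO basis.

On the general form of the route, the path has a single stage. As for the location of the top, the transition state lies at 53% of the stretch of the path in which the bonds change, and judged by how far the bond changes have come, the transition state is central.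

The thing to look at there is the hydrogen in flight and its two distances to carbon: at 53% of the stretch of the path in which the bonds change the electronic energy at B3LYP-D3(BJ)/def2-SVP in the gas phase is 55.0 kcal/mol above the minimum at the reactant end of the path, with C7-H4 at 1.45 Å (bond order 0.41), C4-H4 at 1.33 Å (0.42). The cost of getting there is what matters to anyone hoping to use such a shift, and the calculation finds a 55.0 kcal/mol barrier in electronic energy above the minimum at the reactant end of the path at B3LYP-D3(BJ)/def2-SVP in the gas phase. A single-point energy on the same geometries yields a 56.9 kcal/mol barrier in electronic energy above the minimum at the reactant end of the path at ωB97M-V/def2-TZVP//B3LYP-D3(BJ)/def2-SVP in the gas phase.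

How do the two bonds to H4 run through their change? For the old bond, C4-H4 reaches half of its change at 51% of the stretch of the path in which the bonds change. For the new bond, C7-H4 reaches half of its change at 57% of that stretch.

Beyond the top, the place to look is the far end of the stretch, where the question is how H4 stands toward C7 and how much contact with C4 remains. The computed path shows that at 96% of the stretch of the path in which the bonds change the electronic energy at B3LYP-D3(BJ)/def2-SVP in the gas phase is 27.4 kcal/mol above the minimum at the reactant end of the path, with C7-H4 at 1.15 Å (bond order 0.85), C4-H4 at 1.79 Å (0.04).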